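Let us begin with what the forecaster could see: the structures, the list of bonds that change, the level and the medium, and not one number from the calculation. Here is the reaction: `O=[C:3]1[CH2:5]C[C@@H:2]1[CH3:9]>>[CH4:9].O=[C:3]=[C:2]1C[CH2:5]1`. On the left you have a four-membered ring with a carbonyl group in it and a methyl group on the neighbouring ring carbon. On the right you have methane and a three-membered ring carrying an exocyclic ketene. Now read the changes off the labels. C9-H2 forms and C2-C5 forms, while C2-H2 breaks, C5-C3 breaks and C9-C2 breaks. C2-C3 rises to a double bond. Count them: five bonds form or break, and one more changes its order. Watch C2 in particular: it gives up both H2 and C9 and picks up C5 instead.

So what would you say from that alone? The forecaster reasoned that no lone pair and no push-pull arrangement would help. It reasoned that hydrogen transfer onto a departing carbon would be costly, since H2 would have to bridge two carbons while the bond between them would be lengthening. The forecaster judged that the step would be uphill overall. The forecaster concluded that many bonds reorganising at one saddle without electronic help would make a costly step, and it guessed a figure for that barrier. Where should the atoms stand at the saddle? C2-C5 should still be long, since C5-C3 would have to break a good way before C5 could swing toward C2. H2 should be well on its way to C9, since C9 would be becoming the tetrahedral carbon of methane. The forecaster guessed a value for each of these two distances. From the uphill slope and the advanced bond formation, the saddle should lie late on the path.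

Now turn to the calculation. What follows is electronic energy at ωB97M-V/def2-TZVP on geometries from B3LYP-D3(BJ)/def2-SVP in the gas phase wherever nothing else is named, with each barrier counted from the minimum at the reactant end of the path. What does the whole step come to in energy? The calculation gives a reaction energy of 38.0 kcal/mol in electronic energy between the minima at the two ends of the path at ωB97M-V/def2-TZVP//B3LYP-D3(BJ)/def2-SVP in the gas phase. And how high is the climb? The computed profile has a 90.5 kcal/mol barrier in electronic energy above the minimum at the reactant end of the path at ωB97M-V/def2-TZVP//B3LYP-D3(BJ)/def2-SVP in the gas phase. The blind forecast of 85.0 kcal/mol for the barrier in electronic energy above the minimum at the reactant end of the path at ωB97M-V/def2-TZVP//B3LYP-D3(BJ)/def2-SVP in the gas phase lies 5.5 kcal/mol under the calculated value.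

Next, the geometry, beginning with the hydrogen in transit. The methane at the end of the path has a C9-H2 distance of 1.10 Å at the product end of the path, and the optimised saddle has a C9-H2 distance of 1.22 Å at the transition state. The forecast of 1.45 Å for C9-H2 is 0.23 Å longer than the calculated value. What about the new ring bond? The three-membered ring at the end of the path has a C2-C5 distance of 1.49 Å at the product end of the path, and the saddle has a C2-C5 distance of 1.97 Å at the transition state. The forecast of 2.10 Å for C2-C5 is 0.13 Å longer than the calculated value and counts as a hit.

And the three bonds that break? The reactant has a C2-H2 distance of 1.11 Å at the reactant end of the path, a C5-C3 distance of 1.53 Å and a C9-C2 distance of 1.52 Å. The saddle has a C2-H2 distance of 1.36 Å at the transition state, a C5-C3 distance of 1.62 Å and a C9-C2 distance of 2.22 Å.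

Lengths are one measure; electrons give you another. By bond order is meant the Wiberg bond order in the IAO basis, by charge the IAO charge, at B3LYP-D3(BJ)/def2-SVP. Take the atom in transit: H2 carries a charge of 0.14 e on H2 at the reactant end of the path and a charge of 0.19 e on H2 at the transition state. The carbon it leaves has a charge of -0.15 e on C2 at the reactant end of the path and a charge of -0.20 e on C2 at the transition state, and the carbon it reaches has a charge of -0.38 e on C9 at the reactant end of the path and a charge of -0.44 e on C9 at the transition state.

Now compare the two bonds that form: the bond order of C2-C5 at the transition state, 0.17, is smaller than that of C9-H2, 0.57. Among the bonds that break, the bond order of C2-H2 at the transition state, 0.36, is smaller than that of C5-C3, 0.79, and the bond order of C9-C2 at the transition state, 0.31, is smaller than that of C5-C3, 0.79. Then there is C2-C3, which changes only in order: the saddle has a bond order of 1.33 for C2-C3 at the transition state.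

How far has each bond come? C2-C5 has made 17% of its change in bond order, and C5-C3 has made 18% of its change in bond order. C9-H2 has made 58% of its change in bond order, and C2-H2 has made 61% of its change in bond order. C9-C2 has made 69% of its change in bond order. As for the course of the reaction, the path runs in one stage, and along the path C5-C3 lags behind C2-H2. Along the path C2-C5 lags behind C9-H2. Over all five bonds, the several forming and breaking bonds have made 45% of their change in bond order on average at the transition state, with a synchronicity of 0.70 at the transition state. The blind forecast that the transition state would be late does not hold: the transition state is central.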